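At the reactant end of the path stand two molecules, the selenide `c1cc([Se]c2ccncc2)ccn1` and the peracid `O=C(OO)C(F)(F)F`. With labels on the reacting atoms, the step as drawn is `c1cc([Se:4]c2ccncc2)ccn1.FC(F)(F)[C:9](=[O:7])[O:6][OH:2]>>c1cc([Se:4](c2ccncc2)=[O:2])ccn1.FC(F)(F)[C:9]([OH:7])=[O:6]`. The step drawn here, read from left to right, is an oxidation of a selenide to the selenoxide by a peracid. Each of the two rings of the selenide is a six-membered pyridine ring with one nitrogen atom. Both rings are bonded to Se4 through the ring carbon opposite the nitrogen. In the peracid, C9 carries a trifluoromethyl group, the doubly bonded O7 and the singly bonded O6; O6 is joined to O2, and O2 to H2. Comparing the two sides of the arrow, Se4-O2 forms and O2-O6 breaks, so O2 passes from O6 to Se4. O2-H2 breaks and H2-O7 forms, so H2 passes from O2 to O7. C9-O7 drops to a single bond and O6-C9 rises to a double bond. On the right of the arrow, Se4 bears the doubly bonded O2, and C9 bears the doubly bonded O6 and the hydroxyl oxygen O7.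

For the account of the path, here the level is B3LYP-D3(BJ)/def2-SVP in the gas phase, energies are told in electronic energy and a barrier is measured from the complex of the two partners, save where something else is named. Likewise, by bond order is meant the Wiberg bond order in the IAO basis, by charge the IAO charge. Where on the path does the transition state lie? The transition state comes at 27% of the stretch of the path in which the bonds change. The atoms to look at there are Se4, O2 and O6, with H2 and O7 beside them. Once 27% of the stretch of the path in which the bonds change lies behind, the electronic energy at B3LYP-D3(BJ)/def2-SVP in the gas phase has come to 12.0 kcal/mol above the complex of the two partners; Se4-O2 measures 2.38 Å (bond order 0.34), H2-O7 measures 1.83 Å (0.09), O2-H2 measures 0.99 Å (0.77), O2-O6 measures 1.72 Å (0.61). How high does the energy stand at this saddle point? The calculation gives a 12.0 kcal/mol barrier at B3LYP-D3(BJ)/def2-SVP in the gas phase, in electronic energy, above the complex of the two partners, set beside a 17.4 kcal/mol barrier at ωB97M-V/def2-TZVP//B3LYP-D3(BJ)/def2-SVP in the gas phase, in electronic energy, above the complex of the two partners. Is this transition state early or late? Early or late is judged here by the bond orders: on average the four forming and breaking bonds have come 19% of their way at the transition state (early under 40%, late over 60%), which makes it early; the place on the way, in per cent of the stretch, is a second measure. How do the bonds stand against one another at the transition state? At the transition state, O2-H2 is less advanced than O2-O6, and Se4-O2 is further along than O2-H2 at the transition state. Do the bonds change together or one after the other along the path? Along the path O2-O6 changes before O2-H2, and along the path H2-O7 lags behind O2-O6. Along the path O2-H2 lags behind Se4-O2, and along the path H2-O7 and O2-H2 change together. The path has a single stage.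

Then H2, O2 and O7 are the atoms to look at. Once 75% of the stretch of the path in which the bonds change lies behind, the electronic energy at B3LYP-D3(BJ)/def2-SVP in the gas phase has come to 1.7 kcal/mol above the complex of the two partners; Se4-O2 measures 1.85 Å (bond order 0.87), H2-O7 measures 1.72 Å (0.17), O2-H2 measures 1.04 Å (0.67), O2-O6 measures 2.27 Å (0.11). The path goes on beyond the point at 75% of that stretch: the energy there is still 37.7 kcal/mol above the minimum at the product end of the path. The step carries a -36.0 kcal/mol reaction energy at B3LYP-D3(BJ)/def2-SVP in the gas phase, in electronic energy, between the minima at the two ends of the path.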